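`C=C[N:2]=[N+:6]=[N-:5].FC(F)C[C:3]#[CH:8]>>C=C[n:2]1[n:6][n:5][cH:8][c:3]1CC(F)F`

`CC(C)(C)[N:2]=[N+:6]=[N-:5].FC(F)C[C:3]#[CH:8]>>CC(C)(C)[n:2]1[n:6][n:5][cH:8][c:3]1CC(F)F`

Taken from left to right as drawn, the one reaction is a 1,3-dipolar cycloaddition of an azide to an alkyne and so is the other.

Both the vinyl member and the tert-butyl member have the same alkyne on the left-hand side, `[CH:8]#[C:3]CC(F)F`: C3 and C8 are joined by a triple bond, C8 carries the terminal hydrogen and C3 a difluoroethyl chain. Beside it stands an azide, a chain of three nitrogens in the order N2, N6, N5, with a formal plus charge on N6 and a formal minus charge on N5. In the vinyl member this azide is `C=C[N:2]=[N+:6]=[N-:5]`, in the tert-butyl member `CC(C)(C)[N:2]=[N+:6]=[N-:5]`. The right-hand side is one molecule in each case, `C=C[n:2]1[n:6][n:5][cH:8][c:3]1CC(F)F` for the vinyl member and `CC(C)(C)[n:2]1[n:6][n:5][cH:8][c:3]1CC(F)F` for the tert-butyl member: a five-membered triazole ring of N2, N6, N5, C8 and C3, with no formal charges. Two bonds are new there: N2-C3 forms and N5-C8 forms. No bond breaks as drawn, but C3-C8 is a triple bond on the left-hand side and a ring bond on the right-hand side. The one group that is changed is the substituent on N2: a vinyl group in the vinyl member, a tert-butyl group in the tert-butyl member. On both sides it sits directly on N2, one end of the new bond N2-C3.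

What is compared throughout is the electronic reaction energy at B3LYP-D3(BJ)/def2-SVP; two reaction energies within 1.0 kcal/mol of each other are too close to call; otherwise the more negative one is named as the lower; for both members the reaction energy is taken between the separate, relaxed molecules of the two sides, right-hand side less left-hand side; reactants and products keep their gas-phase structures, and the solvent model is applied to these in a single-point calculation. In the gas phase the vinyl member shows a reaction energy of -72.4 kcal/mol, the tert-butyl member one of -71.3 kcal/mol, so that the vinyl member lies 1.1 kcal/mol lower. The vinyl member has a reaction energy of -74.4 kcal/mol in a conductor-like polarizable continuum model of acetonitrile, the tert-butyl member one of -73.2 kcal/mol, so that the vinyl member lies 1.2 kcal/mol lower. The difference, the tert-butyl member's reaction energy less the vinyl member's, is what a formal exchange would cost or give: the tert-butyl member's reaction forwards together with the vinyl member's backwards. From the gas phase to the conductor-like model of acetonitrile, -2.0 kcal/mol is the shift of the vinyl member's reaction energy and -1.9 kcal/mol that of the tert-butyl member's; that takes the difference from +1.1 kcal/mol to +1.2 kcal/mol: a change of 0.1 kcal/mol. For 420 pairs from 327 reactions of the class, signs aside, the median is 1.2 kcal/mol for a reaction energy's shift and 0.4 kcal/mol for a difference's change, and 1.0 kcal/mol bounds the change in eight pairs out of ten; for the 264 pairs that can be ranked in the gas phase, the ranking in the conductor-like model of acetonitrile is the same in 215, reversed in 1 and too close to call in 48; this pair was itself counted. Looking ahead to the next pair of this class, the difference in the gas phase serves as the estimate in the conductor-like model of acetonitrile, to within 1.0 kcal/mol eight times out of ten; the ranking is kept in 215 of 264 ranked pairs; single reaction energies are shifted at least twice as much, 1.2 kcal/mol against 0.4 kcal/mol in the median; whether the continuum model is right in itself, these counts do not say. This pair: a change of 0.1 kcal/mol in the difference, within the 1.0 kcal/mol that covers eight pairs in ten; and the vinyl member keeps the lower reaction energy from the gas phase to the conductor-like model of acetonitrile.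

How often such an estimate holds was counted on some computed cases of the class; for further cases it may hold less often.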